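Which bonds change, in which sequence, and how high is the barrier along the path of `FC(F)(F)[c:5]1[n:8][n:7][n:4](-c2ccoc2)[n:1]1>>FC(F)(F)[C:5]#[N+:1][N-:4]c1ccoc1.[N:8]#[N:7]`?

In the reactant, C5 carries the trifluoromethyl group and N4 carries the furan ring. N1 stands between C5 and N4, while N7 and N8 are bonded to each other and link N4 back to C5. The ring itself has five members, one carbon and four nitrogen atoms. As drawn, from left to right, this step is a loss of dinitrogen from a 2,5-disubstituted tetrazole to a nitrile imine. Two bonds break, C5-N8 and N4-N7. N7 and N8 leave as dinitrogen. In the product C5 and N1 are joined by a triple bond, N1 bears a positive formal charge and N4 a negative one, and the furan ring stays on N4.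

The forecaster reasoned that the conjugated ring would have to be broken before the strong bond of dinitrogen repaid the energy. It expected the nitrile imine to be a reactive dipole high in energy. The forecaster argued that N4-N7 would be the weaker of the two breaking bonds and should stretch earlier than C5-N8. Since the ring would have to be disrupted before that repayment, the transition state should sit midway. The forecaster pictured a single concerted stage through one transition state, with no intermediate.

What follows is electronic energy at B3LYP-D3(BJ)/def2-SVP in the gas phase wherever nothing else is named, with each barrier counted from the minimum at the reactant end of the path. By bond order is meant the Wiberg bond order in the IAO basis. The bonds to watch along the path are N4-N7 and C5-N8: 26% into the stretch of the path in which the bonds change, the electronic energy at B3LYP-D3(BJ)/def2-SVP in the gas phase stands at 26.6 kcal/mol above the minimum at the reactant end of the path; C5-N8 is 1.38 Å long (bond order 1.17), N4-N7 is 1.91 Å long (0.63).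

In what sequence do these two bonds change? The blind forecast that N4-N7 would change before C5-N8 along the path holds: along the path C5-N8 lags behind N4-N7. N4-N7 is half changed at 26% of the stretch of the path in which the bonds change. At the carbon end of the dinitrogen unit, C5-N8 is half changed at 63% of that stretch.

Where does the transition state lie? The transition state comes at 68% of that stretch. The blind forecast that the transition state would be central does not hold: judged by how far the bond changes have come, the transition state is late.

How high is that point? The climb comes out as a barrier of 39.4 kcal/mol in electronic energy above the minimum at the reactant end of the path at B3LYP-D3(BJ)/def2-SVP in the gas phase. Next to it stands a barrier of 47.9 kcal/mol in electronic energy above the minimum at the reactant end of the path at ωB97M-V/def2-TZVP//B3LYP-D3(BJ)/def2-SVP in the gas phase. On the height, the blind forecast of 40.0 kcal/mol for the barrier in electronic energy above the minimum at the reactant end of the path at B3LYP-D3(BJ)/def2-SVP in the gas phase was 0.6 kcal/mol too high, which counts as a hit.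

How many stages does the path have? The blind forecast that the path would run in one stage does not hold: the path runs in two stages through a single transition state, with no minimum between them.

Then come C5-N8 and N4-N7 once again: 97% into the stretch of the path in which the bonds change, the electronic energy at B3LYP-D3(BJ)/def2-SVP in the gas phase stands at 28.9 kcal/mol above the minimum at the reactant end of the path; C5-N8 is 2.33 Å long (bond order 0.09), N4-N7 is 2.56 Å long (0.06). At 97% of that stretch the path is not yet at its end: the energy there lies 10.3 kcal/mol above the minimum at the product end of the path. The calculation gives a reaction energy of 18.6 kcal/mol in electronic energy between the minima at the two ends of the path at B3LYP-D3(BJ)/def2-SVP in the gas phase.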